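What sits on the reacting atoms? Read it from the drawing, `N#CC[C:7]#[N+:5][N-:9][CH:8]=[CH2:1]>>N#CC[C:7]1=[N:5][N:9]=[CH:8][CH2:1]1`: C7 carries a cyanomethyl group, and C1 is the bare methylene end of a vinyl group, whose other carbon, C8, stands on N9. As drawn, from left to right, this step is a 1,5-electrocyclisation of an N-vinyl nitrile imine. What is the molecule on the left? It is an open chain, neutral overall, with a formal plus on N5 and a formal minus on N9. C7 and N5 share a triple bond, and C8 and C1 share a double bond. What is the molecule on the right? It is a five-membered ring with two adjacent nitrogens and no formal charges. Which bond is new on the product side? It is C7-C1, which closes the ring. Which bonds are gone? As drawn, none breaks outright, but the drawn order changes at three places. C7-N5 drops to a double bond. C8-C1 drops to a single bond. N9-C8 rises to a double bond.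

The level is B3LYP-D3(BJ)/def2-SVP in the gas phase, for geometries and harmonic frequencies too; in this class one molecule becomes another; for both reaction energies the reactant side's energy is taken off the product side's: a difference between the reactant and the product, each at its lowest located minimum. In electronic energy the reaction energy is -40.5 kcal/mol, with zero-point energy -39.1 kcal/mol: this step's correction comes to +1.4 kcal/mol. Every vibration keeps some energy even at absolute zero, its zero-point energy; as many molecules leave as entered, and what changes is how stiff the vibrations are. Across all classes, over 14,077 computed steps in which one molecule becomes another (none larger than 26 non-hydrogen atoms), 0.0 kcal/mol is the median correction, and from -0.9 kcal/mol to +1.8 kcal/mol lie four in five; so a step of no known class is estimated by its electronic reaction energy unchanged, with 1.8 kcal/mol as the margin. In this one class 133 steps are counted: median correction +1.5 kcal/mol, four fifths of them between +1.2 kcal/mol and +1.7 kcal/mol; this step's own correction lies inside that range. The class's rule gives a further step's reaction energy with zero-point energy as its electronic reaction energy plus 1.5 kcal/mol, give or take 0.3 kcal/mol, that range's farthest reach from its median; such a margin covers the correction alone and says nothing of how accurate either reaction energy is. On this step the coarser rule adds nothing: -40.5 kcal/mol against -39.1 kcal/mol computed, 1.4 kcal/mol apart, inside the coarser rule's margin of 1.8 kcal/mol. With the class's median instead, -40.5 kcal/mol plus 1.5 kcal/mol makes -39.0 kcal/mol, 0.1 kcal/mol away from the computed -39.1 kcal/mol, inside the class's margin of 0.3 kcal/mol; the nearer estimate is the class's. This step's electronic reaction energy is better taken from ωB97M-V/def2-TZVP, which on the same geometries gives -53.1 kcal/mol.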